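Three bonds have to be made or broken in `COc1ccccc1[C:2]1([C:3](=O)[N:7]=[N+:5]=[N-:4])CC1>>COc1ccccc1[C:2]1([N:7]=[C:3]=O)CC1.[N:5]#[N:4]`: C2-N7, C2-C3 and N7-N5. As drawn, from left to right, this step is a Curtius rearrangement. The left side is one molecule, an acyl azide. Its carbonyl carbon, C3, bears the azide group through N7, and the three nitrogens of that group run in a chain from N7 through N5 to N4, drawn with a positive formal charge on N5 and a negative one on N4. The right side is two molecules, an isocyanate and dinitrogen. C2 is a ring carbon of a cyclopropane and also bears an aryl group, a phenyl ring with a methoxy group ortho to C2. C2-N7 is the new bond, and it joins this ring carbon to the nitrogen. C2-C3 is lost, which detaches the carbonyl carbon from the ring. N7-N5 breaks as well, and this parts N5 and N4 from the organic fragment as the dinitrogen molecule. In that molecule N5-N4 rises to a triple bond, and neither nitrogen carries a formal charge. C3-N7, a single bond on the left, rises to a double bond on the right, where N7, C3 and the oxygen make up the isocyanate group, attached to the ring through N7. For both reaction energies the reactant side's energy is taken off the product side's: a difference between the separate, relaxed molecules of the two sides; the class is one in which one molecule becomes two; the geometries, the harmonic frequencies and the energies all come from one level, B3LYP-D3(BJ)/def2-SVP in the gas phase; 298.15 K, every species an ideal gas at 1 atm. A correction of -12.5 kcal/mol leads from this step's reaction energy of -41.4 kcal/mol in electronic energy to -53.9 kcal/mol in free energy. The entropy term alone comes to -10.7 kcal/mol: two molecules move and turn freely where one did, and what was vibration is now free motion; zero-point energy and thermal enthalpy make up the other -1.8 kcal/mol of the correction. Leaving the class aside and counting all 8,144 computed steps in which one molecule becomes two, none larger than 24 non-hydrogen atoms, the median of the corrections is -15.1 kcal/mol and four in five fall between -17.1 kcal/mol and -13.3 kcal/mol; where no class is known, take 15.1 kcal/mol off the electronic reaction energy and keep a margin of 2.0 kcal/mol. That margin comes from the steps counted, most of which lose a small molecule, and does not hold for every class: many steps that split a molecule take off about 18 kcal/mol. Counting this class alone, 224 steps give a median correction of -12.7 kcal/mol, four in five between -13.3 kcal/mol and -12.0 kcal/mol; this step lies inside that range. For a further step of the class: take 12.7 kcal/mol off its electronic reaction energy to obtain the one in free energy; margin 0.7 kcal/mol, as far as that range reaches from the median; what the margin covers is the correction's spread, not the error of a reaction energy. This step by the coarser rule: -56.5 kcal/mol, against -53.9 kcal/mol from the calculation, a gap of 2.6 kcal/mol, outside that rule's margin of 2.0 kcal/mol. By the class's median, -41.4 kcal/mol less 12.7 kcal/mol, the estimate for this step is -54.1 kcal/mol: a gap of 0.2 kcal/mol to the computed -53.9 kcal/mol, inside the class's margin of 0.7 kcal/mol; on this step the class's rule is the closer of the two. On the same geometries the more reliable ωB97M-V/def2-TZVP gives this step an electronic reaction energy of -50.6 kcal/mol.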